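Two bonds have to break in `CC(C)(C=O)[c:9]1[n:3][s:7][c:8](=O)[o:6]1>>CC(C)(C=O)[C:9]#[N+:3][S-:7].O=[C:8]=[O:6]`: C9-O6 and S7-C8. As drawn, from left to right, this step is a loss of carbon dioxide from a 1,3,4-oxathiazol-2-one to a nitrile sulfide. Between atoms that start unbonded, no bond has to be made: what is new on the product side lies in the order of bonds that already exist. The reactant is one neutral molecule built on a five-membered ring. That ring runs from C9 through N3, S7, C8 and O6 back to C9. C8 carries an exocyclic carbonyl oxygen. C9 carries the ring's only carbon substituent, a quaternary carbon with two methyl groups and a formyl group. The product side holds two molecules. One is carbon dioxide, built from C8, O6 and the carbonyl oxygen of the ring, and in it C8-O6 rises to a double bond. The other is an open chain that ends in the sequence C9, N3, S7. C9-N3 is drawn there as a triple bond. N3 bears a formal positive charge, and S7, the end of the chain, bears a formal negative charge. Both reaction energies are differences between the separate, relaxed molecules of the two sides, product side less reactant side; the geometries, the harmonic frequencies and the energies all come from one level, B3LYP-D3(BJ)/def2-SVP in the gas phase; throughout this class one molecule becomes two; free energies are for ideal gases at 298.15 K, each species at 1 atm. For this step the calculation gives a reaction energy of 16.3 kcal/mol in electronic energy and of 1.7 kcal/mol in free energy: its correction is -14.6 kcal/mol. By itself the entropy term is -13.3 kcal/mol: each of the two products has translation and rotation of its own, where the one reactant had a single share; the rest of the correction, -1.3 kcal/mol, is zero-point energy and thermal enthalpy. For the 8,144 computed steps of whatever class in which one molecule becomes two, the largest with 24 non-hydrogen atoms, the corrections centre on a median of -15.1 kcal/mol, with four in five between -17.1 kcal/mol and -13.3 kcal/mol; a step of an unknown class can go by this: take 15.1 kcal/mol off its electronic reaction energy, give or take 2.0 kcal/mol. That margin comes from the steps counted, most of which lose a small molecule, and does not hold for every class: many steps that split a molecule take off about 18 kcal/mol. In this class by itself 261 steps are counted: a median correction of -14.0 kcal/mol, with four in five from -14.4 kcal/mol to -13.8 kcal/mol; the step told here stands under that range. For a further step of the class: take 14.0 kcal/mol off its electronic reaction energy to obtain the one in free energy; margin 0.4 kcal/mol, that range's farthest reach from its median; the margins told here describe the correction's spread, not the reaction energy's accuracy. This step by the coarser rule: 1.2 kcal/mol, against 1.7 kcal/mol from the calculation, a gap of 0.5 kcal/mol, inside that rule's margin of 2.0 kcal/mol. The class's rule, worked likewise: 16.3 kcal/mol less 14.0 kcal/mol gives 2.3 kcal/mol, 0.6 kcal/mol from the computed 1.7 kcal/mol, outside the class's margin of 0.4 kcal/mol; the nearer estimate is the coarser one.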